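Right, let us begin at the reactant end of the path, with the molecule exactly as drawn, labels and all: `C[C:7]([CH3:2])=[C:3](C)/[CH:6]=[N:5]/c1ccoc1`. Read along the chain with me. C2 is a methyl carbon on C7, and it carries the hydrogen you need to watch, H2. C7 bears a second methyl group and is double-bonded to C3. C3 has a methyl group of its own and is joined by a single bond to C6. C6 is the imine carbon, double-bonded to N5, and N5 carries a ring. That ring has five atoms, one of them oxygen.

Now put the whole step in front of you: `C[C:7]([CH3:2])=[C:3](C)/[CH:6]=[N:5]/c1ccoc1>>C[C:7](=[CH2:2])/[C:3](C)=[CH:6]\[NH:5]c1ccoc1`. What has to happen? H2 leaves C2 and ends up on N5, so H2-C2 breaks and H2-N5 forms. Compare the two sides and you can read the rest off the drawing. C2-C7 rises to a double bond, C7-C3 drops to a single bond, C3-C6 rises to a double bond and C6-N5 drops to a single bond. On the right you find a methylene end at C2, and N5 carries both the former H2 and its ring.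

The step drawn here, read from left to right, is a [1,5] sigmatropic shift of hydrogen from a methyl group, cis to the imine carbon and facing the lone pair of nitrogen, to the nitrogen of a 1-azadiene, giving a dienamine.

Two conventions, and then we walk the path. Here the level is B3LYP-D3(BJ)/def2-SVP in the gas phase, energies are told in electronic energy and a barrier is measured from the minimum at the reactant end of the path, save where something else is named. And by bond order is meant the Wiberg bond order in the IAO basis.

Look at H2 and its two partners, C2 and N5. Once 2% of the stretch of the path in which the bonds change lies behind, the electronic energy at B3LYP-D3(BJ)/def2-SVP in the gas phase has come to 8.9 kcal/mol above the minimum at the reactant end of the path; H2-N5 measures 1.93 Å (bond order 0.05), H2-C2 measures 1.10 Å (0.88).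

Along the path the bonds change in one stage. Where does the transition state lie? The transition state is reached at 45% of the stretch of the path in which the bonds change. How much of the change in H2-C2 and H2-N5 has been made there? At the transition state the two forming and breaking bonds stand, on average, at 51% of their change in bond order; under 40% counts as early and over 60% as late, so it is central; the per cent of the stretch measures something else, the place on the way. And how high does the path climb to reach that point? The calculation gives a 24.3 kcal/mol barrier at B3LYP-D3(BJ)/def2-SVP in the gas phase, in electronic energy, above the minimum at the reactant end of the path. Right beside it stands a 28.3 kcal/mol barrier at ωB97M-V/def2-TZVP//B3LYP-D3(BJ)/def2-SVP in the gas phase, in electronic energy, above the minimum at the reactant end of the path.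

Now go over the top, and keep your eyes on the same two bonds, H2-N5 and H2-C2. Once 98% of the stretch of the path in which the bonds change lies behind, the electronic energy at B3LYP-D3(BJ)/def2-SVP in the gas phase has come to 7.6 kcal/mol above the minimum at the reactant end of the path; H2-N5 measures 1.02 Å (bond order 0.82), H2-C2 measures 1.93 Å (0.05). The path goes on beyond the point at 98% of that stretch: the energy there is still 6.1 kcal/mol above the minimum at the product end of the path. For the whole step the calculation has a reaction energy of 1.5 kcal/mol at B3LYP-D3(BJ)/def2-SVP in the gas phase, in electronic energy, between the minima at the two ends of the path.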